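`CCC(=O)[C:5]1=[CH:7][C@H:3](C)[C:4](=[O:9])[CH2:6]1`

The bonds to account for are C3-C4 and C6-C4, both broken, in this reaction: `CCC(=O)[C:5]1=[CH:7][C@H:3](C)[C:4](=[O:9])[CH2:6]1>>CCC(=O)[C:5](/[CH:7]=[CH:3]\C)=[CH2:6].[C-:4]#[O+:9]`.

The step drawn here, read from left to right, is a cheletropic loss of carbon monoxide from a cyclic ketone to a diene.

What is the starting molecule? It is a five-membered ring ketone. C4 carries the carbonyl oxygen O9, and the ring runs from C4 through C6, C5, C7 and C3 back to C4. C5 and C7 share the ring double bond, and C5 also bears a propanoyl group. C6 is a methylene carbon. C3 bears a methyl group and one hydrogen and is a stereocentre.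

What becomes of C4? It leaves with O9 as carbon monoxide, bonded to no ring carbon. C4-O9, double in the ring ketone, is drawn triple in carbon monoxide.

What becomes of the other ring atoms? They form the open chain C6, C5, C7, C3. C5-C6 rises to a double bond and C3-C7 rises to a double bond, while C7-C5 drops to a single bond. C6 is now a methylene end, and the propanoyl group stands on C5 of the diene. The methyl group on C3 and the atom C5 are drawn cis across C3-C7, and C3 is no longer a stereocentre.

Every structure stays as optimised in the gas phase; a solvent model changes the energy alone; one level serves throughout, B3LYP-D3(BJ)/def2-SVP, and the energies are electronic; the zero of every barrier is the reactant at its lowest located minimum.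

For this step a barrier of 57.5 kcal/mol in the gas phase stands beside one of 58.7 kcal/mol in a conductor-like polarizable continuum model of toluene, a shift of +1.2 kcal/mol with the change of medium.

Among the steps counted for the class, 453 in all, the shift of the barrier has +1.1 kcal/mol as its median and +0.6 kcal/mol to +1.4 kcal/mol as the span of eight in ten; this step belongs to those counted and lies within that span.

Should a further step of the class come up, add 1.1 kcal/mol to the value in the gas phase, and the result estimates that step's barrier in the conductor-like model of toluene, the margin being 0.5 kcal/mol, the farthest that the span runs from its median; that margin is on the change of medium alone.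

With this step's own numbers the rule reads 57.5 kcal/mol plus 1.1 kcal/mol, or 58.6 kcal/mol; computed in the conductor-like model of toluene, the barrier is 58.7 kcal/mol; the two lie 0.1 kcal/mol apart, inside the margin; with nothing added the gap would be 1.2 kcal/mol.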